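Two bonds have to break in `COC(OC)[C:6]1=[C:4](Cl)[CH2:2][N:3]=[N:7][CH2:5]1>>COC(OC)[C:6]([C:4](Cl)=[CH2:2])=[CH2:5].[N:3]#[N:7]`: C2-N3 and C5-N7. Both join a ring nitrogen to a methylene carbon. The reactant is a six-membered ring, with the chlorine on C4 and the dimethoxymethyl group on C6. No bond appears between atoms that are apart in the drawing; the other changes are changes of bond order. C2-C4 rises to a double bond, C6-C5 rises to a double bond, and C4-C6 drops to a single bond. N7-N3, double in the ring, ends as the triple bond of the nitrogen molecule.

As drawn, from left to right, this step is a retro-Diels-Alder loss of dinitrogen from a 3,6-dihydropyridazine to a diene.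

On which geometries do the energies stand? The saddle point and the minima on both sides were optimised at B3LYP-D3(BJ)/def2-SVP. Every other level named below is a single point on those geometries. Unless something else is named, an energy here is an electronic energy at B3LYP-D3(BJ)/def2-SVP in the gas phase, and a barrier is counted from the reactant at its lowest located minimum.

What does a change of level do to the barrier of this one saddle point? The first level to take differs from the geometry's own in functional and in basis set. Going from B3LYP-D3(BJ)/def2-SVP to PBE0-D3(BJ)/def2-TZVP//B3LYP-D3(BJ)/def2-SVP, in electronic energy in the gas phase, raises the barrier, counted from the reactant at its lowest located minimum, by 3.4 kcal/mol. The second has another functional and the basis set of the level just taken. Going from B3LYP-D3(BJ)/def2-SVP to ωB97M-V/def2-TZVP//B3LYP-D3(BJ)/def2-SVP, in electronic energy in the gas phase, raises the barrier, counted from the reactant at its lowest located minimum, by 3.1 kcal/mol. The third keeps the basis set of the geometry's own level and differs in the functional. Going from B3LYP-D3(BJ)/def2-SVP to ωB97X-D/def2-SVP//B3LYP-D3(BJ)/def2-SVP, in electronic energy in the gas phase, raises the barrier, counted from the reactant at its lowest located minimum, by 5.8 kcal/mol.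

How high is the barrier itself, level by level? The geometry's own level comes first, and there the calculation arrives at a barrier in electronic energy above the reactant at its lowest located minimum at B3LYP-D3(BJ)/def2-SVP in the gas phase that comes to 11.2 kcal/mol. The first single point delivers a barrier in electronic energy above the reactant at its lowest located minimum at PBE0-D3(BJ)/def2-TZVP//B3LYP-D3(BJ)/def2-SVP in the gas phase that comes to 14.5 kcal/mol. The second yields a barrier in electronic energy above the reactant at its lowest located minimum at ωB97M-V/def2-TZVP//B3LYP-D3(BJ)/def2-SVP in the gas phase that comes to 14.3 kcal/mol. The third gives a barrier in electronic energy above the reactant at its lowest located minimum at ωB97X-D/def2-SVP//B3LYP-D3(BJ)/def2-SVP in the gas phase that comes to 17.0 kcal/mol.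

What lies between the two sides, the ring on the left and the diene with the nitrogen molecule on the right? Again the geometry's own level opens, with a reaction energy in electronic energy between the separate, relaxed molecules of the two sides at B3LYP-D3(BJ)/def2-SVP in the gas phase that comes to -28.1 kcal/mol. The first single point supplies a reaction energy in electronic energy between the separate, relaxed molecules of the two sides at PBE0-D3(BJ)/def2-TZVP//B3LYP-D3(BJ)/def2-SVP in the gas phase that comes to -24.5 kcal/mol. Next stands a reaction energy in electronic energy between the separate, relaxed molecules of the two sides at ωB97M-V/def2-TZVP//B3LYP-D3(BJ)/def2-SVP in the gas phase that comes to -33.9 kcal/mol. The third single point closes the series with a reaction energy in electronic energy between the separate, relaxed molecules of the two sides at ωB97X-D/def2-SVP//B3LYP-D3(BJ)/def2-SVP in the gas phase that comes to -25.8 kcal/mol.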